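Start with what hangs on the atoms that will react. In the alkene `CCO[CH:6]=[C:1](C)C`, C6 carries an ethoxy group and one hydrogen, and C1 next to it carries two methyl groups and no hydrogen. In the dipole `[CH2:4]=[NH+:9][CH2-:2]`, the two end carbons C2 and C4 are plain methylene ends with no group on them. N9 between them bears one hydrogen and the formal plus charge, and C2 bears the formal minus charge. Put the two partners side by side and the drawn reaction is `[CH2:4]=[NH+:9][CH2-:2].CCO[CH:6]=[C:1](C)C>>CCO[C@@H:6]1[CH2:4][NH:9][CH2:2][C:1]1(C)C`. Two bonds form. C2-C1 is the new bond at the carbon with the two methyl groups, and C4-C6 is the new bond at the carbon with the ethoxy group. C4-N9 drops to a single bond, and so does C6-C1. The formal charges are gone from the drawn product, a five-membered ring in which C1 has four carbon neighbours and C6 is the one stereocentre. Both paths make these same bonds and reach this same product. They go by two names, endo and exo, which say where the ethoxy group stands relative to the middle atom of the dipole.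

The forecaster reasoned that the choice between the two names would rest on the ethoxy group. The forecaster thought that the size of that group would tilt things slightly toward exo. The forecaster argued that the endo path would bring the oxygen lone pairs close to the positively charged nitrogen. The forecaster reasoned that nothing around the molecules would damp that attraction. The forecaster judged that this attraction should outweigh the cost of size. The forecaster expected that the endo path would have the lower barrier.

What follows is electronic energy at ωB97M-V/def2-TZVP on geometries from B3LYP-D3(BJ)/def2-SVP in the gas phase, with each barrier counted from the separated molecules, wherever nothing else is named. For the two barriers, the blind forecast that the endo path would have the lower barrier does not hold: the barrier in electronic energy above the separated molecules at ωB97M-V/def2-TZVP//B3LYP-D3(BJ)/def2-SVP in the gas phase on the exo path, 4.1 kcal/mol, and that on the endo path, 4.8 kcal/mol, are about the same. The barrier in electronic energy above the separated molecules at ωB97M-V/def2-TZVP//B3LYP-D3(BJ)/def2-SVP in the gas phase of the endo path and that of the exo path lie 0.7 kcal/mol apart, which counts as about the same. On naming one path over the other, the exo path and the endo path lie too close to name a winner.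

What about the two ends of the reaction? The product on each path is the same molecule, `CCO[C@@H]1CNCC1(C)C`. The reaction energy in electronic energy between the separate, relaxed molecules of the two sides at ωB97M-V/def2-TZVP//B3LYP-D3(BJ)/def2-SVP in the gas phase on the exo path, -70.5 kcal/mol, and that on the endo path, -70.5 kcal/mol, are about the same.

Now for the transition states themselves. In each one the reacting atoms C1, C2, N9, C4 and C6 form a ring of five atoms, and endo and exo are the names of the two arrangements of that ring. Bond orders are Wiberg bond orders in the IAO basis and charges are IAO charges, at B3LYP-D3(BJ)/def2-SVP. How far has the reaction come when each transition state is reached? The transition state is early in both paths. And does one of the two new bonds run ahead of the other? Looking at each path in turn, C2-C1 and C4-C6 are about equally far along at the exo transition state, and C2-C1 and C4-C6 are about equally far along at the endo transition state.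

Next come the progress of each new bond and the charges on the four carbons that join up, with the two paths set next to each other. The two paths are about the same in the share of its change in bond order that C4-C6 has made, the share of its change in bond order that C2-C1 has made, the charge on C4, the charge on C2, the charge on C6 and the charge on C1, all at the transition state.

One more pair of barriers remains. The barrier in electronic energy above the separated molecules at B3LYP-D3(BJ)/def2-SVP in the gas phase on the exo path, 1.8 kcal/mol, and that on the endo path, 2.5 kcal/mol, are about the same.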